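`COC(=O)[C:1]1=[C:2](C(F)(F)F)[C@@H:5]2CC[C@H:7]1[C:9]2=[O:6]>>COC(=O)[C:1]1=[CH:7]CC[CH:5]=[C:2]1C(F)(F)F.[C-:9]#[O+:6]`

`CC(=O)OC[C:1]1=[C:2](C(F)(F)F)[C@H:5]2CC[C@@H:7]1[C:9]2=[O:6]>>CC(=O)OC[C:1]1=[CH:7]CC[CH:5]=[C:2]1C(F)(F)F.[C-:9]#[O+:6]`

As drawn, from left to right, either reaction is a cheletropic loss of carbon monoxide from a cyclic ketone to a diene.

The methoxycarbonyl member and the acetoxymethyl member share one skeleton and one set of reacting atoms. Each reactant is a bicyclic ketone: a six-membered carbon ring with one carbon-carbon double bond, spanned between two opposite ring carbons by a carbonyl bridge. By the labels, C1 and C2 are the alkene carbons, C5 is the bridgehead bonded to C2, C7 is the bridgehead bonded to C1, and C9 is the bridging carbonyl carbon, double-bonded to O6. Two methylene groups complete the ring between C5 and C7, and a trifluoromethyl group stands on C2 in both members.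

Two bonds break, C5-C9 and C7-C9. C2-C1 drops to a single bond, while C5-C2 and C1-C7 each rise to a double bond. C9 and O6 leave as carbon monoxide, drawn with a triple bond between them. The other product is a six-membered carbon ring with two conjugated double bonds.

The one group that is changed stands on C1. In the methoxycarbonyl member it is an ester group, attached through its carbonyl carbon; in the acetoxymethyl member it is a methylene group bearing an acetoxy oxygen, attached through the methylene carbon. C1 keeps all its neighbours as drawn, while its bonds to C2 and C7 change order. It stands next to C7, a bridgehead whose bond to C9 breaks.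

The numbers compared are electronic energies in the gas phase; the two barriers have one kind of zero: the reactant at its lowest located minimum; the geometries come from B3LYP-D3(BJ)/def2-SVP for both levels; no lower barrier is named where the two lie within 1.0 kcal/mol.

At M06-2X/def2-TZVP the calculation gives 32.1 kcal/mol for the methoxycarbonyl member and 34.4 kcal/mol for the acetoxymethyl member, a gap of 2.3 kcal/mol with the methoxycarbonyl member as the lower.

The barriers at ωB97M-V/def2-TZVP are 34.9 kcal/mol for the methoxycarbonyl member and 37.3 kcal/mol for the acetoxymethyl member; the gap is 2.4 kcal/mol, and the lower barrier is the methoxycarbonyl member's.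

The change from M06-2X/def2-TZVP to ωB97M-V/def2-TZVP moves the methoxycarbonyl member's barrier by +2.8 kcal/mol and the acetoxymethyl member's by +2.9 kcal/mol; the gap, the acetoxymethyl member's barrier less the methoxycarbonyl member's, goes from +2.3 kcal/mol to +2.4 kcal/mol: a move of 0.1 kcal/mol.

Across 320 counted pairs of 264 reactions in this class, barriers move by 2.4 kcal/mol in the median, gaps by 0.2 kcal/mol, each taken without its sign; in eight of ten pairs the gap moves by 0.4 kcal/mol at most; where the gap is called at M06-2X/def2-TZVP, in 144 pairs, the order holds at ωB97M-V/def2-TZVP in 123, turns in none and is too close to call in 21; this pair is one of those counted.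

With a further pair of the class in view, the gap at ωB97M-V/def2-TZVP is usually found within 0.4 kcal/mol of the gap at M06-2X/def2-TZVP; a single barrier is another matter: its median move, 2.4 kcal/mol, is at least twice the gap's, 0.2 kcal/mol; these numbers are on the change of level alone, not on how true either level is.

For this pair the gap's move is 0.1 kcal/mol: within the 0.4 kcal/mol of eight in ten; and the order stands: the lower barrier is the methoxycarbonyl member's at M06-2X/def2-TZVP and at ωB97M-V/def2-TZVP.

How often such an estimate holds was counted on some computed cases of the class; for further cases it may hold less often.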